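Start with what the drawing of `C/[CH:9]=[CH:7]/[CH:5]=[CH:8]/OC(C)=O` shows. This diene is a chain of four carbons, C8, C5, C7 and C9, with double bonds at C8-C5 and C7-C9. An ester oxygen sits on C8 and a methyl group sits on C9. The partner, `[CH2:3]=[CH:6]C=O`, has one carbon-carbon double bond, C6-C3. A formyl group sits on C6, and C3 is a bare methylene end.

Those two molecules can meet in two ways. In one pairing C8 joins C3 and C9 joins C6: `CC(=O)O/[CH:8]=[CH:5]/[CH:7]=[CH:9]/C.O=C[CH:6]=[CH2:3]>>CC(=O)O[C@H:8]1[CH:5]=[CH:7][C@@H:9](C)[C@@H:6](C=O)[CH2:3]1`. Path 3 (endo) and path 4 (exo) share this pairing, and their products are `CC(=O)O[C@H:8]1[CH:5]=[CH:7][C@@H:9](C)[C@@H:6](C=O)[CH2:3]1` and `CC(=O)O[C@@H:8]1[CH:5]=[CH:7][C@H:9](C)[C@@H:6](C=O)[CH2:3]1`. In the other pairing C8 joins C6 and C9 joins C3. Path 1 (endo) and path 2 (exo) share that one, and their products are `CC(=O)O[C@@H:8]1[CH:5]=[CH:7][C@H:9](C)[CH2:3][C@@H:6]1C=O` and `CC(=O)O[C@H:8]1[CH:5]=[CH:7][C@@H:9](C)[CH2:3][C@@H:6]1C=O`. Whichever the pairing, two new carbon-carbon bonds form, and the reacting atoms form a ring of six atoms at the transition state. C7-C5 rises to a double bond, C9-C7 drops to a single bond, C5-C8 drops to a single bond, and C6-C3 drops to a single bond.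

The forecaster reasoned that the ester oxygen on C8 would be a far stronger donor than the methyl group on C9. It reasoned that the carbon with the strong donor should pair with the carbon with the formyl group. That pairing would be C8 with C6, on path 1 and path 2. The forecaster argued that C8 with C3 and C9 with C6 would rest on the weaker methyl donor and fight the oxygen. Path 3 and path 4 should then have the higher transition states. The forecaster expected that within each pairing the endo path would come in below its exo partner. So the lowest barrier should belong to path 1, then path 2, then path 3, with path 4 last.

The level is ωB97M-V/def2-TZVP//B3LYP-D3(BJ)/def2-SVP in the gas phase and the energies are given in electronic energy, unless something else is named; a barrier is counted from the separated molecules. Turning to the barriers, the blind forecast that the barriers would rise in the order path 1, path 2, path 3 and path 4 does not hold: in rising order of the barrier in electronic energy above the separated molecules at ωB97M-V/def2-TZVP//B3LYP-D3(BJ)/def2-SVP in the gas phase: path 1, 14.9 kcal/mol, and path 3, 15.2 kcal/mol, about the same; path 2, 19.1 kcal/mol, and path 4, 19.4 kcal/mol, about the same.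

What do the four transition states look like? The bond orders are of Wiberg's kind, in the IAO basis, at B3LYP-D3(BJ)/def2-SVP. Path 3 is the place to begin. Its saddle point shows lengths of 2.46 Å for C9-C6 and 2.06 Å for C8-C3 at the transition state of path 3. C9-C6 stands at 25% of its change in bond order, and C8-C3 stands at 45% of its change in bond order. The optimised structure for the exo partner has lengths of 2.53 Å for C9-C6 and 2.04 Å for C8-C3 at the transition state of path 4. C9-C6 stands at 24% of its change in bond order, and C8-C3 stands at 47% of its change in bond order. Now the other pairing, where the calculation finds lengths of 2.06 Å for C9-C3 and 2.50 Å for C8-C6 at the transition state of path 1. C9-C3 stands at 46% of its change in bond order, and C8-C6 stands at 21% of its change in bond order. Its exo partner comes with lengths of 2.07 Å for C9-C3 and 2.50 Å for C8-C6 at the transition state of path 2. C9-C3 stands at 45% of its change in bond order, and C8-C6 stands at 23% of its change in bond order.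

Back to the energies. For the two endo paths, the barrier in electronic energy above the separated molecules at ωB97M-V/def2-TZVP//B3LYP-D3(BJ)/def2-SVP in the gas phase of path 1 and that of path 3 lie 0.3 kcal/mol apart, which counts as about the same. Path 1 and path 3 lie too close to name a winner. Beside path 2, the barrier in electronic energy above the separated molecules at ωB97M-V/def2-TZVP//B3LYP-D3(BJ)/def2-SVP in the gas phase of path 1 lies 4.2 kcal/mol below that of path 2. Beside path 4, the barrier in electronic energy above the separated molecules at ωB97M-V/def2-TZVP//B3LYP-D3(BJ)/def2-SVP in the gas phase of path 1 lies 4.5 kcal/mol below that of path 4.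

Which of the two new bonds has come further on each path? C8-C3 is further along than C9-C6 at the transition state of path 3, and at the transition state of path 4, C9-C6 is less advanced than C8-C3. In the other pairing, at the transition state of path 1, C8-C6 is less advanced than C9-C3, and at the transition state of path 2, C9-C3 is further along than C8-C6. And where along the way do the saddle points stand? The transition state is early in all four paths.

What do the four products come to? In rising order of the reaction energy in electronic energy between the separate, relaxed molecules of the two sides at ωB97M-V/def2-TZVP//B3LYP-D3(BJ)/def2-SVP in the gas phase: path 2, -44.3 kcal/mol, and path 1, -44.2 kcal/mol, and path 4, -43.8 kcal/mol, and path 3, -43.3 kcal/mol, about the same.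

The calculation also carries a second set of barriers. It holds a barrier on path 3 of 8.5 kcal/mol in electronic energy above the separated molecules at B3LYP-D3(BJ)/def2-SVP in the gas phase. Next comes a barrier on path 4 of 12.3 kcal/mol in electronic energy above the separated molecules at B3LYP-D3(BJ)/def2-SVP in the gas phase. Then comes a barrier on path 1 of 7.7 kcal/mol in electronic energy above the separated molecules at B3LYP-D3(BJ)/def2-SVP in the gas phase. Beside these stands a barrier on path 2 of 11.7 kcal/mol in electronic energy above the separated molecules at B3LYP-D3(BJ)/def2-SVP in the gas phase.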